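At the reactant end of the path lies an ether, and the change as drawn is `C/[CH:3]=[CH:9]/[CH2:6][O:4]/[CH:7]=[CH:1]/c1ccc(Cl)cc1>>C[C@@H:3]([CH:9]=[CH2:6])[C@H:1](c1ccc(Cl)cc1)[CH:7]=[O:4]`.

As drawn, from left to right, this step is a Claisen-type [3,3]-sigmatropic rearrangement of an allyl vinyl or allyl aryl ether, sulfide or amine.

In the reactant, O4 is bonded to two carbons. On one side sits C6, a methylene group joined to C9, and C9 is doubly bonded to C3, which carries a methyl group. On the other side sits C7, doubly bonded to C1, and C1 carries the chlorophenyl ring. Reading across to the product, C1 and C3 are joined and O4 has parted from C6. C1-C3 is the new bond, and O4-C6 breaks. C7 carries O4 as an aldehyde group, so C7-O4 rises to a double bond and C1-C7 drops to a single bond. At the other end of the chain, C6-C9 rises to a double bond and C9-C3 drops to a single bond, which leaves a vinyl group on C3. Both C1 and C3 are stereocentres in the product as drawn. The reacting atoms C1, C7, O4, C6, C9 and C3 form a ring of six.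

Two conventions serve for the rest of the way. Unless something else is named, an energy here is an electronic energy at B3LYP-D3(BJ)/def2-SVP in the gas phase and a barrier is counted from the minimum at the reactant end of the path. By bond order is meant the Wiberg bond order in the IAO basis, by charge the IAO charge. What lengths and bond orders do C1-C3 and O4-C6 have on the way up? 26% into the stretch of the path in which the bonds change, the electronic energy at B3LYP-D3(BJ)/def2-SVP in the gas phase stands at 25.1 kcal/mol above the minimum at the reactant end of the path; C1-C3 is 2.64 Å long (bond order 0.12), O4-C6 is 1.90 Å long (0.50).

The saddle point comes next. Where does the transition state lie? The transition state lies at 40% of the stretch of the path in which the bonds change. The climb to that saddle point comes out as a barrier of 26.8 kcal/mol at B3LYP-D3(BJ)/def2-SVP in the gas phase, in electronic energy, above the minimum at the reactant end of the path. Beside it stands a barrier of 33.9 kcal/mol at ωB97M-V/def2-TZVP//B3LYP-D3(BJ)/def2-SVP in the gas phase, in electronic energy, above the minimum at the reactant end of the path. The six atoms of the ring stand there in a boat.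

How far along are C1-C3 and O4-C6 at the transition state? At the transition state the two forming and breaking bonds stand, on average, at 46% of their change in bond order; under 40% counts as early and over 60% as late, so it is central; the per cent of the stretch measures something else, the place on the way.

Do O4-C6 and C1-C3 change together, or one after the other? Along the path O4-C6 changes before C1-C3. O4-C6 reaches half of its change at 28% of the stretch of the path in which the bonds change, and C1-C3 reaches half of its change at 63% of that stretch. The path runs in one stage.

One more point remains to look at, for the new bond C1-C3 and for O4-C6, the bond that breaks. 96% into the stretch of the path in which the bonds change, the electronic energy at B3LYP-D3(BJ)/def2-SVP in the gas phase stands at 7.0 kcal/mol above the minimum at the reactant end of the path; C1-C3 is 1.73 Å long (bond order 0.85), O4-C6 is 2.62 Å long (0.01). At 96% of that stretch the path is not yet at its end: the energy there lies 16.8 kcal/mol above the minimum at the product end of the path. The step carries a -9.8 kcal/mol reaction energy at B3LYP-D3(BJ)/def2-SVP in the gas phase, in electronic energy, between the minima at the two ends of the path.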